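How high is the barrier of this step, and how far does the number differ from one level of theory to another?

Take the step as drawn, `CC(=O)C[N+:9]([B-:8](F)(F)[CH2:1][CH:3]=[CH2:5])=[CH2:2]>>CC(=O)C[N:9]([B:8](F)F)[CH2:2][CH2:5][CH:3]=[CH2:1]`: the bond to be made is C5-C2, and the bond to be broken is C1-B8. Let us read the left side slowly. B8 carries two fluorine atoms and the three-carbon chain C1, C3, C5, and it is bonded to N9. N9 is doubly bonded to the methylene carbon C2, and it also bears the chain that ends in the ketone. B8 has a formal negative charge and N9 a formal positive one. On the right side both formal charges are gone. C5 is now bonded to C2, C5-C3 drops to a single bond, and C3-C1 rises to a double bond. N9-C2 drops to a single bond as well.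

The step drawn here, read from left to right, is a transfer of the allyl group from boron to the imine carbon within the adduct of an allylborane with an imine, over a ring of six, giving an aminoborane.

The saddle point and the minima on both sides were optimised at B3LYP-D3(BJ)/def2-SVP. At the saddle point the reacting atoms form a ring of six atoms, in a boat shape. Every other level here is a single point on those structures. So there are two questions to ask: how high is the saddle point, and what number does each single point give?

Let us fix the convention: what follows is electronic energy at B3LYP-D3(BJ)/def2-SVP in the gas phase, with each barrier counted from the reactant at its lowest located minimum, wherever nothing else is named. For the level of the geometry itself, the calculation finds a barrier of 12.6 kcal/mol in electronic energy above the reactant at its lowest located minimum at B3LYP-D3(BJ)/def2-SVP in the gas phase. Now keep the structures and take another basis set, which gives a barrier of 12.4 kcal/mol in electronic energy above the reactant at its lowest located minimum at B3LYP-D3(BJ)/6-31G(d)//B3LYP-D3(BJ)/def2-SVP in the gas phase. Another functional on the original basis set gives a barrier of 14.9 kcal/mol in electronic energy above the reactant at its lowest located minimum at ωB97X-D/def2-SVP//B3LYP-D3(BJ)/def2-SVP in the gas phase.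

Now look at the far end of the path, where the product stands. The level of the geometry assigns the step a -23.4 kcal/mol reaction energy in electronic energy between the reactant and the product, each at its lowest located minimum at B3LYP-D3(BJ)/def2-SVP in the gas phase. The single point with the other basis set comes out at a -23.8 kcal/mol reaction energy in electronic energy between the reactant and the product, each at its lowest located minimum at B3LYP-D3(BJ)/6-31G(d)//B3LYP-D3(BJ)/def2-SVP in the gas phase. The single point with the other functional comes out at a -26.3 kcal/mol reaction energy in electronic energy between the reactant and the product, each at its lowest located minimum at ωB97X-D/def2-SVP//B3LYP-D3(BJ)/def2-SVP in the gas phase.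

Finally, set each barrier beside the one from the level of the geometry, in the same order. For the first single point, going from B3LYP-D3(BJ)/def2-SVP to B3LYP-D3(BJ)/6-31G(d)//B3LYP-D3(BJ)/def2-SVP, in electronic energy in the gas phase, moves the barrier, counted from the reactant at its lowest located minimum, by 0.2 kcal/mol: the two values count as about the same. For the second single point, going from B3LYP-D3(BJ)/def2-SVP to ωB97X-D/def2-SVP//B3LYP-D3(BJ)/def2-SVP, in electronic energy in the gas phase, raises the barrier, counted from the reactant at its lowest located minimum, by 2.3 kcal/mol.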